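What changes in this step, and what does its barrier come to in two kinds of calculation?

Look at the groups around the reacting atoms in `CC(=O)OC[S@@:4](=O)[O:1][CH2:5][CH:6]=[CH2:3]>>CC(=O)OC[S:4](=O)([CH2:3][CH:6]=[CH2:5])=[O:1]`: the sulfur S4 bears an oxo oxygen, O1 and an acetoxymethyl group, and O1 carries the allyl chain. The step drawn here, read from left to right, is a [2,3] rearrangement of an allyl sulfinate to an allyl sulfone. In the reactant `[CH2:3]=[CH:6][CH2:5][O:1][S@:4](=O)COC(C)=O`, the chain runs from O1 to the methylene carbon C5, which bears two hydrogens, then to the methine carbon C6, which is double-bonded to the terminal methylene carbon C3. S4 is a stereocentre as drawn.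

The bond C5-O1 breaks, and the new bond C3-S4 forms between the sulfur and the terminal carbon of the chain. C3-C6 drops to a single bond, C6-C5 rises to a double bond, and O1-S4 rises to a double bond. At the transition state, the reacting atoms form a ring of five atoms. The product `[CH2:5]=[CH:6][CH2:3][S:4](=O)(=[O:1])COC(C)=O` is the sulfone: S4 carries two oxo oxygens and two carbons, and C5 is now the terminal methylene carbon.

Geometries from B3LYP-D3(BJ)/def2-SVP; on them electronic energies in the gas phase, barriers from the reactant at its lowest located minimum. At M06-2X/def2-TZVP this step's barrier is 36.2 kcal/mol, at ωB97M-V/def2-TZVP 34.5 kcal/mol: a move by -1.7 kcal/mol. Eight of ten of the 98 steps of its class computed alike show a move between -1.9 kcal/mol and -1.1 kcal/mol, with a median of -1.5 kcal/mol: this step lies inside that span. An estimate for a next step of the class computed alike: its barrier at M06-2X/def2-TZVP and the class's median on top, 0.4 kcal/mol either way, for the barrier at ωB97M-V/def2-TZVP; eight of ten or more of the counted steps bear that out. By themselves this step's two barriers differ by 1.7 kcal/mol; the sum with the median, 34.7 kcal/mol, is 0.2 kcal/mol off, within the allowance. The 98 steps counted include this step.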